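`CC(C)/[CH:5]=[S+:2]/[O-:6].C[C:1]#[C:3]c1ccccn1`

The ring in which the bonds change has five atoms: C5, S2, O6, C3 and C1. Three of them form a chain in `CC(C)/[CH:5]=[S+:2]/[O-:6]`. There C5 is double-bonded to S2, S2 carries a formal plus charge, and O6, bonded to S2, carries a formal minus charge. C5 bears one hydrogen and an isopropyl group, and as drawn the isopropyl group stands trans to O6 across the C5-S2 double bond. The other two ring atoms are the ends of the triple bond in `C[C:1]#[C:3]c1ccccn1`. C1 bears a methyl group. C3 bears a pyridine ring, attached through the ring carbon next to the pyridine nitrogen.

The two molecules join end to end, with the carbon end of the chain meeting C1 and the oxygen end meeting C3. C5-C1 forms as a new bond, and O6-C3 forms as a new bond in the same step. C5-S2 drops to a single bond, and C1-C3 drops to a double bond. The drawn product, `CC(C)[C@@H:5]1[S:2][O:6][C:3](c2ccccn2)=[C:1]1C`, carries no formal charges. It is a five-membered ring that runs C5, S2, O6, C3, C1 and back to C5, with sulfur and oxygen as neighbours and one carbon-carbon double bond. S2 is bonded to C5 and O6 alone. C5 keeps its hydrogen and its isopropyl group and is drawn with one definite configuration. C1 keeps its methyl group and stands next to C5. C3 keeps the pyridine ring, which now shares that ring carbon with O6.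

39 reactions that we have computed ourselves make up a card of this reaction's class: each, as drawn, a 1,3-dipolar cycloaddition of a sulfine (a thiocarbonyl oxide) to an alkyne, each with a path that joins its two ends; all of them pair a thiocarbonyl S-oxide with an internal alkyne, and vary in the group trans to the oxygen on the thiocarbonyl S-oxide's hydrogen-bearing carbon and in the group on the triple bond across from the methyl group. The level is ωB97M-V/def2-TZVP//B3LYP-D3(BJ)/def2-SVP in the gas phase, the energies are electronic, and a barrier counts from the separated molecules. From 17.9 kcal/mol to 24.1 kcal/mol run the middle eight tenths of the card's barriers; the median of all is 21.2 kcal/mol. As an estimate for a member left out, the median of the others has a mean absolute error of 2.0 kcal/mol; for 49% of the members it lies within two kcal/mol. For this reaction the estimate, the median of the other members, is 21.2 kcal/mol. Computed for this reaction itself, the barrier is 22.9 kcal/mol. This barrier lies inside the span in which eight of ten of the card's barriers lie. The estimate missed by 1.7 kcal/mol, too low; that is about as large as the card's mean error of 2.0 kcal/mol. At the saddle point, for C5-C1 the card's middle eight tenths run from 2.16 Å to 2.31 Å, the card's estimate is 2.28 Å, the calculated length 2.26 Å; for O6-C3 the card's middle eight tenths run from 2.09 Å to 2.28 Å, the card's estimate is 2.20 Å, the calculated length 2.23 Å. Judged by how far the bond changes have come, the transition state is early.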